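`N#C[C:7]1=[C:4](C#N)[C@H:3]2[CH2:1][CH2:9][C@@H:2]1[CH:5]=[C:8]2c1ccoc1`

Two bridgehead carbons carry the bonds of interest. C3 is bonded to C1 of a saturated two-carbon bridge, to C4, which bears a cyano group, and to C8, which bears the furyl ring. C2 is bonded to C9 of the same bridge, to C7, which bears the second cyano group, and to C5, which carries a hydrogen and no substituent. The reaction as drawn is `N#C[C:7]1=[C:4](C#N)[C@H:3]2[CH2:1][CH2:9][C@@H:2]1[CH:5]=[C:8]2c1ccoc1>>N#C[c:7]1[c:4](C#N)[cH:3][c:8](-c2ccoc2)[cH:5][cH:2]1.[CH2:1]=[CH2:9]`. The step drawn here, read from left to right, is a retro-Diels-Alder loss of an alkene from a bicyclooctadiene to an arene. In the drawing C3-C1 and C2-C9 break, and C1 with C9 leaves as ethylene. The remaining ring becomes an arene that keeps both cyano groups and the furyl ring.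

The forecaster reasoned that both breaking bonds were carbon-carbon single bonds, so the path should run in one stage without an intermediate. The forecaster expected C3-C1 to run ahead of C2-C9, on the mistaken premise that the furyl ring on C8 should delocalize developing radical or polar character beside C3, with nothing comparable beside C2; in fact that ring can delocalize such character from C2, through C5-C8, but not from C3. The forecaster reasoned that forming the arene would make the step strongly downhill, so the transition state should be early. The forecaster judged that ethylene extrusion from such adducts would need heating, and it expected the electron-poor dicyano fragment to lower the barrier somewhat.

For all that comes next, energies are given in electronic energy at B3LYP-D3(BJ)/def2-SVP in the gas phase, unless something else is named, and a barrier is counted from the minimum at the reactant end of the path. Throughout, the bond orders are of Wiberg's kind, in the IAO basis and the charges are IAO charges. The two bonds to watch are C3-C1 and C2-C9. At 3% of the stretch of the path in which the bonds change the electronic energy at B3LYP-D3(BJ)/def2-SVP in the gas phase is 7.5 kcal/mol above the minimum at the reactant end of the path, with C3-C1 at 1.67 Å (bond order 0.90), C2-C9 at 1.72 Å (0.88). Tracing C3-C1 and C2-C9 onward, at 46% of that stretch the energy is 31.2 kcal/mol, with C3-C1 at 2.09 Å (bond order 0.47), C2-C9 at 2.15 Å (0.44).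

Where does the transition state lie? The transition state lies at 46% of the stretch of the path in which the bonds change. The blind forecast that the transition state would be early does not hold: judged by how far the bond changes have come at the transition state, 53% on average (under 40% early, over 60% late), the transition state is central; the per cent of the stretch says where it lies on the way, which is another measure.

Do C3-C1 and C2-C9 change together or one after the other? C3-C1 is half changed at 46% of the stretch of the path in which the bonds change, and C2-C9 is half changed at 43% of that stretch. At the transition state, C2-C9 and C3-C1 are about equally far along. The blind forecast that C3-C1 would change before C2-C9 along the path stays open: the calculation does not settle it. As for the form of the profile, the forecast that the path would run in one stage holds: the path has a single stage.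

How high is the climb? The calculation gives a barrier in electronic energy above the minimum at the reactant end of the path at ωB97M-V/def2-TZVP//B3LYP-D3(BJ)/def2-SVP in the gas phase that comes to 37.1 kcal/mol. The path's own figure is a barrier in electronic energy above the minimum at the reactant end of the path at B3LYP-D3(BJ)/def2-SVP in the gas phase that comes to 31.2 kcal/mol. The blind forecast of 31.0 kcal/mol for the barrier in electronic energy above the minimum at the reactant end of the path at B3LYP-D3(BJ)/def2-SVP in the gas phase came out 0.2 kcal/mol too low, which counts as a hit.

At 46% of the stretch of the path in which the bonds change the path is not yet at its end: the energy there lies 30.6 kcal/mol above the minimum at the product end of the path. The calculation closes on a reaction energy in electronic energy between the minima at the two ends of the path at B3LYP-D3(BJ)/def2-SVP in the gas phase that comes to 0.6 kcal/mol. At this level the product end lies higher than the forecaster guessed: the step is not strongly downhill.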